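As drawn in `CC(C)=[C:8]([C-:2]=[NH2+:9])[CH3:5]>>CC(C)=[C:8]=[C:2]([NH2:9])[CH3:5]`, the reacting carbon C8 carries a methyl group, C5, and is joined by a double bond to a carbon bearing two further methyl groups, while its neighbour C2 is bonded to C8 and N9 alone. A carbon-carbon bond forms, a carbon-carbon bond breaks, a carbon-carbon single bond becomes a double bond and a carbon-nitrogen double bond becomes a single bond: this step and the other members of its class, steps that start from one molecule, taken from a public data set and computed anew, share this pattern of bonds. The sorting looks at the changing bonds and at which of them share an atom, at nothing beyond in the molecule; the members hold up to 9 non-hydrogen atoms. The reactant is a neutral molecule with formal charges on two adjacent atoms: C2 is drawn with a negative charge, and N9, which bears two hydrogens, with a positive charge. Its heavy-atom chain runs from the dimethyl-bearing carbon through C8 and C2 to N9, with a double bond at each end of the chain and the single bond C2-C8 in the middle. C8 is therefore a fully substituted alkene carbon, and the methyl carbon C5 is the atom that changes partners: C5-C8 breaks and C5-C2 forms in the same step. C2-N9 drops to a single bond, and C2-C8 rises to a double bond. At the saddle point C2, C5 and C8 make up a three-membered ring, and N9 lies outside it. The product is an allene: C8 now stands in two double bonds, one of them to C2, and C2 bears the methyl group C5 and an amino group, with both formal charges gone. The two barriers told here count from the minimum at the reactant end of the path; in this class one molecule passes through the saddle point; all at B3LYP-D3(BJ)/def2-SVP, geometries and harmonic frequencies too, as an ideal gas at 298.15 K and 1 atm. The Gibbs free energy of activation is the electronic barrier plus the changes in zero-point energy and thermal enthalpy, plus the entropy term, which is minus the temperature times the change in entropy. For this step the calculation gives 48.2 kcal/mol in electronic energy and 46.2 kcal/mol in free energy: its correction is -2.0 kcal/mol. -1.3 kcal/mol is the median correction over 114 of the class's steps, and -2.2 kcal/mol to -0.5 kcal/mol holds four in five of them; the step told here lies inside that range. On a further step of the class take 1.3 kcal/mol off the electronic barrier and keep a margin of 0.9 kcal/mol: that held in at least four of five counted steps. Applied here the rule yields 46.9 kcal/mol, the calculation 46.2 kcal/mol; that leaves 0.7 kcal/mol, which is inside the margin.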